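Which bonds have to be made and broken in `C[Si](C)(C)C[C@@H:3]1[C:7](C)=[CH:9][C:8]1=O>>C[Si](C)(C)C/[CH:3]=[C:7](/C)[CH:9]=[C:8]=O`? One bond breaks, C8-C3, and no new bond forms between atoms that were apart. Look at the reactant: C3, C7, C9 and C8 make up a four-membered ring, with the carbonyl oxygen on C8, the methyl group on C7 and the trimethylsilylmethyl group on C3. What else has to change once that ring is open? C7-C3 rises to a double bond, C8-C9 rises to a double bond, and C9-C7 drops to a single bond. Read along the product and you walk an open chain: C3, C7, C9, C8, then the oxygen. As drawn, from left to right, this step is an electrocyclic ring opening of a cyclobutenone to a vinylketene.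

Where were the structures found? The saddle point and the minima on both sides were optimised at B3LYP-D3(BJ)/def2-SVP, in gas phase. Every other level you meet in this case is a single point on those geometries. That leaves you with two questions. How high is the barrier at each level? And how far does each of those numbers lie from the one at the geometry's own level?

Start with the convention: barriers are counted from the reactant at its lowest located minimum; unless something else is named they are given in electronic energy, in the gas phase, at B3LYP-D3(BJ)/def2-SVP.

So what does the geometry's own level say? The calculation arrives at a 31.6 kcal/mol barrier in electronic energy above the reactant at its lowest located minimum at B3LYP-D3(BJ)/def2-SVP in the gas phase. Now take the other levels in turn, beginning with the pair that shares a name. The first of them brings a 34.2 kcal/mol barrier in electronic energy above the reactant at its lowest located minimum at PBE0-D3(BJ)/def2-SVP//B3LYP-D3(BJ)/def2-SVP in the gas phase. Its partner, with the other basis set, brings a 31.8 kcal/mol barrier in electronic energy above the reactant at its lowest located minimum at PBE0-D3(BJ)/def2-TZVP//B3LYP-D3(BJ)/def2-SVP in the gas phase. And the remaining two? One of them shows a 33.0 kcal/mol barrier in electronic energy above the reactant at its lowest located minimum at M06-2X/6-311+G(d,p)//B3LYP-D3(BJ)/def2-SVP in the gas phase. The last one shows a 34.5 kcal/mol barrier in electronic energy above the reactant at its lowest located minimum at ωB97X-D/6-311+G(d,p)//B3LYP-D3(BJ)/def2-SVP in the gas phase.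

What about the far end of the path, the product? For the geometry's own level, you have a reaction energy in electronic energy between the reactant and the product, each at its lowest located minimum at B3LYP-D3(BJ)/def2-SVP in the gas phase that comes to -1.5 kcal/mol. In the order you just heard, the next entry is a reaction energy in electronic energy between the reactant and the product, each at its lowest located minimum at PBE0-D3(BJ)/def2-SVP//B3LYP-D3(BJ)/def2-SVP in the gas phase that comes to 3.3 kcal/mol. Then comes a reaction energy in electronic energy between the reactant and the product, each at its lowest located minimum at PBE0-D3(BJ)/def2-TZVP//B3LYP-D3(BJ)/def2-SVP in the gas phase that comes to 0.9 kcal/mol. After it stands a reaction energy in electronic energy between the reactant and the product, each at its lowest located minimum at M06-2X/6-311+G(d,p)//B3LYP-D3(BJ)/def2-SVP in the gas phase that comes to -1.4 kcal/mol. The last entry is a reaction energy in electronic energy between the reactant and the product, each at its lowest located minimum at ωB97X-D/6-311+G(d,p)//B3LYP-D3(BJ)/def2-SVP in the gas phase that comes to 1.5 kcal/mol.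

Back to the saddle point, then, and to your second question, level by level. Set against B3LYP-D3(BJ)/def2-SVP, PBE0-D3(BJ)/def2-SVP//B3LYP-D3(BJ)/def2-SVP raises the barrier, counted from the reactant at its lowest located minimum, by 2.6 kcal/mol, both in electronic energy in the gas phase. For the partner level, set against B3LYP-D3(BJ)/def2-SVP, PBE0-D3(BJ)/def2-TZVP//B3LYP-D3(BJ)/def2-SVP moves the barrier, counted from the reactant at its lowest located minimum, by 0.2 kcal/mol, which counts as about the same, both in electronic energy in the gas phase. Next in line, set against B3LYP-D3(BJ)/def2-SVP, M06-2X/6-311+G(d,p)//B3LYP-D3(BJ)/def2-SVP raises the barrier, counted from the reactant at its lowest located minimum, by 1.4 kcal/mol, both in electronic energy in the gas phase. And for the last level, set against B3LYP-D3(BJ)/def2-SVP, ωB97X-D/6-311+G(d,p)//B3LYP-D3(BJ)/def2-SVP raises the barrier, counted from the reactant at its lowest located minimum, by 2.9 kcal/mol, both in electronic energy in the gas phase.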